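At the reactant end of the path, before any bond has started to change, two separate molecules stand intact, and the reaction as drawn takes them to one: `FC(F)(F)[C:7]#[N+:4][S-:3].CN(c1ccccc1)[C:2]#[N:1]>>CN(c1ccccc1)[c:2]1[s:3][n:4][c:7](C(F)(F)F)[n:1]1`. As drawn, from left to right, this step is a 1,3-dipolar cycloaddition of a nitrile sulfide to a nitrile. The nitrile sulfide, `FC(F)(F)[C:7]#[N+:4][S-:3]`, holds a chain of three atoms, C7, N4 and S3. C7 is joined to N4 by a triple bond, N4 carries a formal positive charge, and S3, the end atom of the chain, carries a formal negative charge. C7 bears a trifluoromethyl group, and S3 bears no substituent. The nitrile, `CN([C:2]#[N:1])c1ccccc1`, has a triple bond between C2 and N1. N1 is a terminal atom with no substituent. C2 bears an amino nitrogen, and this nitrogen carries one methyl group and one phenyl ring. This molecule has no formal charges.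

Two bonds form in this step. C7-N1 joins the carbon of the nitrile sulfide to the nitrogen of the nitrile, and S3-C2 joins the sulfur to the nitrile carbon. Each end of the three-atom chain thus meets one end of the nitrile triple bond: carbon meets nitrogen, and sulfur meets carbon. No bond is drawn as breaking. C7-N4 and N1-C2 are triple bonds in the reactants and ring bonds in the product, with the same atoms still joined. The sulfur-nitrogen bond of the chain is present at both ends of the step.

The product, `CN(c1ccccc1)[c:2]1[n:1][c:7](C(F)(F)F)[n:4][s:3]1`, contains a five-membered ring that runs from C2 to S3, N4, C7 and N1 and back to C2. It holds two carbons, two nitrogens and one sulfur, and it carries no formal charges. N1, terminal in the nitrile, now has C2 and C7 as neighbours, and S3, terminal in the nitrile sulfide, has N4 and C2. The trifluoromethyl group stays on C7, and the amino nitrogen with its methyl group and phenyl ring stays on C2. These two ring carbons bear the only substituents of the ring, with N1 between them on one side and S3 and N4 on the other.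

A bond's progress is the share made of its change in Wiberg bond order from end to end of the path; the energies, electronic, in the gas phase, at B3LYP-D3(BJ)/def2-SVP, count from the complex of the two partners. The barrier comes to 10.2 kcal/mol, the reaction energy to -58.6 kcal/mol. The saddle point in numbers: C7-N1 1.96 Å (bond order 0.35) and S3-C2 3.04 Å (bond order 0.13). 20%: so far, on the mean, the two forming bonds have come at the saddle point; over 55 steps of the class, computed alike, the median is 20%, and the middle eight tenths run from 17% to 22%: this step lies inside that span. Of these steps the half with a reaction energy of -51.7 kcal/mol or under has its saddle points at a median of 18%, the other half at 21%: in this class the bonds have come less far at the saddle points of the more downhill steps; this step is of the more downhill half. Its class beside two others computed alike, in the order of their median reaction energies; each gives that median and the median of how far the bonds have come at the saddle points: this step's own class, 55 steps: -51.7 kcal/mol, 20%; 97 steps of the kind a [3,3]-sigmatropic rearrangement of an allylic imidate to an amide (the Overman type): -19.2 kcal/mol, 45%; 208 steps of the kind an ester pyrolysis (syn elimination of an acid from a carboxylic or carbonic ester): +8.8 kcal/mol, 53%. On a next step of this step's class allow for 3 points to either side of the class's median: eight of ten or more of its steps lie within that; less far the more downhill that next step is.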